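`CC(C)[N+:8]([B-:4](F)(F)[CH2:1][CH:9]=[CH2:2])=[CH2:6]`

One group changes between our two structures: on N8, the isopropyl group of `C=CC[B-](F)(F)[N+](=C)C(C)C` becomes the dimethoxymethyl group of `C=CC[B-](F)(F)[N+](=C)C(OC)OC`. Let us write the step out on the board for the isopropyl member: `CC(C)[N+:8]([B-:4](F)(F)[CH2:1][CH:9]=[CH2:2])=[CH2:6]>>CC(C)[N:8]([B:4](F)F)[CH2:6][CH2:2][CH:9]=[CH2:1]`. The dimethoxymethyl member runs through the same labelled atoms to `C=CCCN(B(F)F)C(OC)OC`.

Let us read the drawing. C2-C6 forms and C1-B4 breaks. C2-C9 drops to a single bond, C9-C1 rises to a double bond, and N8-C6 drops to a single bond. Going round from C1 through C9, C2, C6 and N8 to B4, we count a ring of six atoms. The group we changed sits on a member of that ring. N8 stands at neither end of C2-C6 or C1-B4, yet it is bonded directly to both C6 and B4. What does the change on N8 do to the barrier? And what differs at the transition state?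

Let us fix our terms for the energies: unless something else is named, an energy here is an electronic energy at ωB97M-V/def2-TZVP on geometries from B3LYP-D3(BJ)/def2-SVP in the gas phase and a barrier is counted from the reactant at its lowest located minimum. The members are compared by their boat transition states, and the chair ones are left out. For the barrier itself, going from the isopropyl member to the dimethoxymethyl member lowers the barrier in electronic energy above the reactant at its lowest located minimum at ωB97M-V/def2-TZVP//B3LYP-D3(BJ)/def2-SVP in the gas phase by 2.6 kcal/mol, from 16.8 kcal/mol to 14.2 kcal/mol. The geometries carry energies of their own, and there the barrier in electronic energy above the reactant at its lowest located minimum at B3LYP-D3(BJ)/def2-SVP in the gas phase for the isopropyl member, 12.5 kcal/mol, is higher than that for the dimethoxymethyl member, 9.8 kcal/mol.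

Now we go to the saddle points, bond by bond, and for that we need a measure: the bond orders are of Wiberg's kind, in the IAO basis, at B3LYP-D3(BJ)/def2-SVP. N8 carries C6, the atom where C2-C6 forms. How far has that bond come in each member? The share of its change in bond order that C2-C6 has made at the transition state of the isopropyl member, 43%, and that at the transition state of the dimethoxymethyl member, 42%, are about the same.

On the other side of N8 sits B4, where C1-B4 breaks. We ask the same question there. The share of its change in bond order that C1-B4 has made at the transition state of the dimethoxymethyl member, 31%, is smaller than that at the transition state of the isopropyl member, 43%.

For the isopropyl member we can set the two bonds against each other: C2-C6 and C1-B4 are about equally far along at the transition state of the isopropyl member. Taking both bonds at once, the mean share of their change in bond order that the two forming and breaking bonds have made at the transition state of the isopropyl member, 43%, is larger than that at the transition state of the dimethoxymethyl member, 36%.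

Where does each saddle point stand on the path? The transition state of the isopropyl member is central, and the transition state of the dimethoxymethyl member is early. How evenly do the two bonds change? The synchronicity at the transition state of the isopropyl member, 0.99, is larger than that at the transition state of the dimethoxymethyl member, 0.85.

And where does the step end? The reaction energy in electronic energy between the reactant and the product, each at its lowest located minimum at ωB97M-V/def2-TZVP//B3LYP-D3(BJ)/def2-SVP in the gas phase for the isopropyl member, -25.1 kcal/mol, is higher than that for the dimethoxymethyl member, -27.5 kcal/mol.

Does the progress of C1-B4 at the transition state go along with the barrier here?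

In this pair the lower barrier in electronic energy above the reactant at its lowest located minimum at ωB97M-V/def2-TZVP//B3LYP-D3(BJ)/def2-SVP in the gas phase goes with the smaller share of its change in bond order that C1-B4 has made at the transition state.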